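Start with the drawing: `COC(=O)[CH:8]=[N+:1]=[N-:6].CC(C)[C:3]#[C:5]C>>COC(=O)[C@@H:8]1[N:1]=[N:6][C:3](C(C)C)=[C:5]1C`. C8 carries one hydrogen and the ester group, and N1 and N6 run on from it as the diazo chain. Across the triple bond, C3 bears an isopropyl group and C5 bears a methyl group. The new bonds are C8-C5 and N6-C3. C8-N1 drops to a single bond and C5-C3 drops to a double bond. C8 keeps its hydrogen and its ester group. The product holds a ring of five atoms. The step drawn here, read from left to right, is a 1,3-dipolar cycloaddition of a diazo compound to an alkyne.

The forecaster reasoned that the ester would lower the frontier orbitals of the diazo unit. It expected the filled pi orbital of the alkyne to feed the empty orbital of the diazo partner, but was probably mistaken in taking that orbital to be largest at C8, as in a diazo ester it is usually larger at the end nitrogen, N6. The forecaster judged the alkyne to be only mildly nucleophilic with no strong polarisation. The forecaster assumed that the s-trans ester would give up a small stabilising contact with the diazo nitrogens. The forecaster reasoned that the two alkyl groups and the ester side chain should get in the way of the forming bonds. Each of these points should push the barrier up.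

The forecaster reasoned that two new sigma bonds would replace an alkyne pi bond and the weak pi system of the diazo group. That trade should make the step run strongly downhill. It thought the saturated carbon in the ring would hold the release back somewhat.

Now the energies. Energies are given in electronic energy at ωB97M-V/def2-TZVP//B3LYP-D3(BJ)/def2-SVP in the gas phase and a barrier is counted from the separated molecules, unless something else is named. For this saddle point the calculation finds a barrier of 20.9 kcal/mol above the separated molecules, in electronic energy at ωB97M-V/def2-TZVP//B3LYP-D3(BJ)/def2-SVP in the gas phase. The blind forecast of 24.0 kcal/mol for the barrier in electronic energy above the separated molecules at ωB97M-V/def2-TZVP//B3LYP-D3(BJ)/def2-SVP in the gas phase came out 3.1 kcal/mol too high.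

That number belongs to one method, and the same structures can be priced by others. With the saddle point and the minima on both sides kept as optimised at B3LYP-D3(BJ)/def2-SVP, the barrier in electronic energy above the separated molecules in the gas phase comes to 16.5 kcal/mol at B3LYP-D3(BJ)/def2-SVP, 19.3 kcal/mol at M06-2X/6-31G(d), 23.4 kcal/mol at M06-2X/def2-TZVP, 16.2 kcal/mol at PBE0-D3(BJ)/def2-SVP and 20.9 kcal/mol at ωB97M-V/def2-TZVP. Each method can also be set against the one that made the geometries. Going from B3LYP-D3(BJ)/def2-SVP to M06-2X/6-31G(d)//B3LYP-D3(BJ)/def2-SVP, in electronic energy in the gas phase, raises the barrier, counted from the separated molecules, by 2.8 kcal/mol. In the same way, going from B3LYP-D3(BJ)/def2-SVP to M06-2X/def2-TZVP//B3LYP-D3(BJ)/def2-SVP, in electronic energy in the gas phase, raises the barrier, counted from the separated molecules, by 6.9 kcal/mol. Going from B3LYP-D3(BJ)/def2-SVP to PBE0-D3(BJ)/def2-SVP//B3LYP-D3(BJ)/def2-SVP, in electronic energy in the gas phase, moves the barrier, counted from the separated molecules, by 0.3 kcal/mol: the two values count as about the same.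

That leaves the question of where the step leads. The path ends with a reaction energy of -40.4 kcal/mol between the minima at the two ends of the path, in electronic energy at ωB97M-V/def2-TZVP//B3LYP-D3(BJ)/def2-SVP in the gas phase. The same two minima show a reaction energy of -34.9 kcal/mol between the minima at the two ends of the path, in electronic energy at B3LYP-D3(BJ)/def2-SVP in the gas phase. The step also has a reaction energy of -48.7 kcal/mol between the separate, relaxed molecules of the two sides, in electronic energy at ωB97M-V/def2-TZVP//B3LYP-D3(BJ)/def2-SVP in the gas phase. The blind forecast of -38.0 kcal/mol for the reaction energy in electronic energy between the separate, relaxed molecules of the two sides at ωB97M-V/def2-TZVP//B3LYP-D3(BJ)/def2-SVP in the gas phase came out 10.7 kcal/mol too high.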